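The bonds to be made and broken are named by the atom labels in this reaction: `COc1ccc([C:8]#[N+:2][CH2-:3])cc1.C[C:4]#[CH:1]>>COc1ccc([C:8]2=[N:2][CH2:3][CH:1]=[C:4]2C)cc1`. The step drawn here, read from left to right, is a 1,3-dipolar cycloaddition of a nitrile ylide to an alkyne. Two bonds have to be made, C8-C4 and C3-C1, and none has to be broken outright. C4-C1 drops from the triple bond of the alkyne to a double bond.

The molecule on the left is the nitrile ylide, a chain of three heavy atoms. At one end stands C8, which carries a phenyl ring with a methoxy group para to the point of attachment. In the middle stands N2, with the formal positive charge and a triple bond to that carbon. At the other end stands C3, a methylene carbon with the formal negative charge.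

The other molecule is propyne. C4 is its internal alkyne carbon and carries the methyl group; C1 is its terminal carbon and carries one hydrogen. The pairing as drawn is specific: C8, the end of the ylide with the aromatic ring, bonds to the methyl-bearing C4, and the methylene carbon C3 bonds to the hydrogen-bearing C1.

The product is a neutral five-membered ring of C8, N2, C3, C1 and C4. The formal charges are gone, and the carbon-nitrogen link at C8 is drawn as a double bond. C3 is now a saturated ring carbon with two hydrogens, C1 keeps its hydrogen, and C4 keeps its methyl group.

Geometries from B3LYP-D3(BJ)/def2-SVP; on them electronic energies in the gas phase, barriers from the separated molecules. From B3LYP/def2-SVP to B3LYP-D3(BJ)/def2-SVP this step's barrier goes from 13.2 kcal/mol to 7.3 kcal/mol: by -5.9 kcal/mol. Over 31 steps of the class, computed alike, that change has a median of -6.4 kcal/mol; its middle eight tenths run from -11.5 kcal/mol to -5.6 kcal/mol: this step lies inside that span. For a next step of this class computed alike: add the class's median to the barrier at B3LYP/def2-SVP and allow for 5.1 kcal/mol: in eight of ten or more of these steps the sum lay that near the barrier at B3LYP-D3(BJ)/def2-SVP. For this step the sum is 6.8 kcal/mol and the barrier at B3LYP-D3(BJ)/def2-SVP 7.3 kcal/mol: 0.5 kcal/mol apart, within the allowance; with nothing added the two barriers lie 5.9 kcal/mol apart; this step is itself among the 31 steps counted.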